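What would the ring have to give up? That was the forecaster's first thought on seeing this step: `[O:5]([CH2:6][CH:3]=[CH2:10])[c:1]1c(C(C)C)c[c:8]([cH:2][cH:11]1)C(=O)N1CCc2ccccc2C1>>[CH:3](=[CH2:6])[CH2:10][C@@H:11]1[CH:2]=[C:8](C=C([C:1]1=[O:5])C(C)C)C(=O)N1Cc2c(CC1)cccc2`

As drawn, the step is the Claisen rearrangement of an allyl aryl ether.

Which bonds change as drawn? C10-C11 forms and C6-O5 breaks. In the allyl chain, C3-C6 becomes a double bond and C10-C3 falls to a single bond. In the ring, C1-C11 and C11-C2 drop to single bonds, while C2-C8 turns into a double bond. O5-C1 becomes a double bond, and in the product C1 is a carbonyl carbon. C11 bears one hydrogen and the allyl group there. The amide group stands on C8.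

How high should the barrier be? The forecaster reasoned that the main cost would be the loss of the intact aromatic ring at the saddle point. It reasoned that partial cleavage of a fairly strong carbon-oxygen bond would add to that cost. The forecaster judged that the isopropyl group would leave C11 open. The forecaster judged that the amide group para to the oxygen would change the barrier only slightly. The forecaster took its figure from what it expected of the parent shift.

How long should the two changing bonds be at the transition state? The forecaster expected C6-O5 to be clearly stretched there. It reasoned that the forming bond C10-C11 should be somewhat longer than C6-O5. It assumed that cleavage would outpace formation slightly.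

Now the calculation. OrbMol v2 (a neural network potential) gave both geometries and energies. The scale is gas-phase electronic energy, from the minimum at the start of the path, except where stated.

What does the step cost? For the overall change, the computation finds a reaction energy of 8.7 kcal/mol from start to end of the path. The climb from the reactant comes out as a 38.6 kcal/mol barrier. The blind guess of 36.0 kcal/mol for the barrier lies 2.6 kcal/mol under the calculated value. The path was traced from a single starting conformer.

What do the bonds look like in the saddle-point structure? GFN2-xTB yielded the bond orders, of Wiberg's kind. The two drawn bonds show a bond order of 0.35 for C10-C11 in the transition state and a bond order of 0.35 for C6-O5. The allyl chain has a bond order of 1.46 for C3-C6 and a bond order of 1.47 for C10-C3. The ring has a bond order of 1.20 for C1-C11, a bond order of 1.26 for C11-C2 and a bond order of 1.55 for C2-C8. The carbon-oxygen bond within the future carbonyl group has a bond order of 1.42 for O5-C1.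

How long is the breaking bond? The optimised reactant has C6-O5 at 1.42 Å at the start of the path. The saddle point has C6-O5 of length 2.03 Å at the saddle. The forecast of 2.08 Å for C6-O5 is 0.05 Å longer than the calculated value.

And the forming bond? The optimised product has a C10-C11 length of 1.56 Å at the path's product end. The saddle point has C10-C11 measuring 2.14 Å at the transition state. The forecast of 2.30 Å for C10-C11 is 0.16 Å longer than the calculated value. The potential was fitted to ωB97M-V with def2-TZVPD. To match DFT on steps of this kind, the energy of the saddle point was lowered by three tenths of a kcal/mol.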